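At the reactant end of the path stands `N/[CH:1]=[N+:8](\[O-:6])[CH2:7]O`, with every bond still as drawn. The central nitrogen N8 carries a formal positive charge and three neighbours: the carbon C1, joined to it by a double bond and bearing an amino group; the oxygen O6, which carries the formal negative charge; and the methylene carbon C7, which bears a hydroxyl group. The product is `N[CH:1]([N:8]=[O:6])[CH2:7]O`. Here C7, still with its hydroxyl group, is attached to C1, and N8 keeps only C1 and O6 as neighbours. Both formal charges are gone.

Reading one structure against the other gives the list of changes. C1-C7 forms. C7-N8 breaks. N8-O6 rises to a double bond, and C1-N8 drops to a single bond. The hydroxymethyl group thus moves from nitrogen to the neighbouring carbon, and the reacting atoms C1, C7 and N8 form a ring of three atoms at the transition state.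

Three questions are open. Where on the path does the transition state lie? Does the migrating carbon let go of nitrogen while it takes hold of carbon, or does one change run ahead of the other? And how high is the barrier for such a shift?

Two conventions are needed for what comes next. For the bonding measures, the bond orders are of Wiberg's kind, in the IAO basis and the charges are IAO charges. For the energies, the level is B3LYP-D3(BJ)/def2-SVP in the gas phase and the energies are given in electronic energy, unless something else is named; a barrier is counted from the minimum at the reactant end of the path.

The place to look on the way up is the migrating carbon C7 and its two partners, the nitrogen it leaves and the carbon it is bound for. The calculation gives a point on the climb: 25% into the stretch of the path in which the bonds change, the electronic energy at B3LYP-D3(BJ)/def2-SVP in the gas phase stands at 41.8 kcal/mol above the minimum at the reactant end of the path; C1-C7 is 2.32 Å long (bond order 0.10), C7-N8 is 1.82 Å long (0.60).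

Where, then, is the top? In the calculation the transition state lies at 49% of the stretch of the path in which the bonds change. The saddle point corresponds to a 48.4 kcal/mol barrier in electronic energy above the minimum at the reactant end of the path at B3LYP-D3(BJ)/def2-SVP in the gas phase. A single-point energy on the same geometry gives a 49.5 kcal/mol barrier in electronic energy above the minimum at the reactant end of the path at ωB97M-V/def2-TZVP//B3LYP-D3(BJ)/def2-SVP in the gas phase.

Beyond the saddle point the same two contacts of C7 remain the thing to watch, now with attention to what is left of the link to nitrogen and to how the link to carbon stands. On the product side of the path, 74% into the stretch of the path in which the bonds change, the electronic energy at B3LYP-D3(BJ)/def2-SVP in the gas phase stands at 41.7 kcal/mol above the minimum at the reactant end of the path; C1-C7 is 1.95 Å long (bond order 0.59), C7-N8 is 2.20 Å long (0.13).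

What remains is the question of sequence for the two bonds of the migrating carbon. Each bond has a place on the path that marks the midpoint of its own change. For the bond to nitrogen, C7-N8 reaches half of its change at 37% of the stretch of the path in which the bonds change. For the bond to carbon, C1-C7 reaches half of its change at 65% of that stretch. As for the form of the path as a whole, the path has a single stage. Within it, the calculation finds that along the path C7-N8 changes before C1-C7.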